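Start with the bonds that have to be made and broken, and read them off the reaction as drawn: `C[C:5](=[O:8])[O:7][CH2:9][CH2:6]c1ccc(C#N)cc1>>C[C:5]([OH:8])=[O:7].N#Cc1ccc([CH:6]=[CH2:9])cc1`. As drawn, from left to right, this step is an ester pyrolysis (syn elimination of an acid from a carboxylic or carbonic ester). Which bonds are they? H6-O8 has to form, and H6-C6 and C9-O7 have to break. Three other bonds change their order, and we will come to those when we reach the products.

What are you looking at on the left? The reactant `C[C:5](=[O:8])[O:7][CH2:9][CH2:6]c1ccc(C#N)cc1` is an acetate ester. C5 is its carbonyl carbon, and it carries a methyl group, the doubly bonded O8 and the ester oxygen O7. O7 links to C9, a methylene carbon, and C9 is joined to C6, a second methylene carbon. C6 carries H6, one other hydrogen and a benzene ring, and that ring bears a cyano group para to C6. So the hydrogen that has to move sits on C6, and the oxygen that receives it is O8, the carbonyl oxygen of the ester.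

What do the reacting atoms look like on the way? At the saddle point they form a ring of six atoms: H6, C6, C9, O7, C5 and O8.

And what comes out on the right? There are two molecules. One is acetic acid, `C[C:5](=[O:7])[OH:8]`: O8 now bears the former H6 and C5-O8 drops to a single bond, while O7-C5 rises to a double bond. The other is a substituted styrene, `[CH2:9]=[CH:6]c1ccc(C#N)cc1`: C6-C9 rises to a double bond, and C6 keeps the cyano-bearing ring.

Counted from the reactant at its lowest located minimum: electronic energies, gas phase, geometries from B3LYP-D3(BJ)/def2-SVP throughout. This step's barrier reads 48.9 kcal/mol at M06-2X/def2-TZVP and 48.0 kcal/mol at ωB97M-V/def2-TZVP, a move by -0.9 kcal/mol. Eight of ten of the 95 steps of its class computed alike show a move between -2.8 kcal/mol and -1.7 kcal/mol, with a median of -2.4 kcal/mol: this step lies over the upper end of that span. Add the class's median to a barrier at M06-2X/def2-TZVP: in eight of ten or more of these steps the sum lay within 0.7 kcal/mol of the barrier at ωB97M-V/def2-TZVP; on a next step of the class allow for as much. For this step the sum is 46.5 kcal/mol and the barrier at ωB97M-V/def2-TZVP 48.0 kcal/mol: 1.5 kcal/mol apart, outside the allowance; taken as it is, the barrier at M06-2X/def2-TZVP misses that at ωB97M-V/def2-TZVP by 0.9 kcal/mol; this step is one of the 95 steps counted.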